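One group is swapped and nothing else: the first molecule, `CC(=O)OC[C:1]1=[C:7](C(F)(F)F)[CH2:4][S:3](=O)(=O)[CH2:5]1`, carries an acetoxymethyl group on C1, and the second, `COC(=O)[C:1]1=[C:7](C(F)(F)F)[CH2:4][S:3](=O)(=O)[CH2:5]1`, carries a methoxycarbonyl group on that same carbon. Both molecules are five-membered rings, and one ring member is a sulfur bearing two oxygens. Around the ring, C1 is double-bonded to C7, C7 carries a trifluoromethyl group and is joined to C4, and the sulfur S3 sits between C4 and C5.

The step for the first molecule is `CC(=O)OC[C:1]1=[C:7](C(F)(F)F)[CH2:4][S:3](=O)(=O)[CH2:5]1>>CC(=O)OC[C:1]([C:7](C(F)(F)F)=[CH2:4])=[CH2:5].O=[S:3]=O`, and the second molecule does the same thing. C4-S3 breaks. C5-S3 breaks. Sulfur dioxide leaves, and an open chain of four carbons stays behind. In that chain C4-C7 rises to a double bond, C1-C5 rises to a double bond, and C7-C1 drops to a single bond.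

The varied group therefore stands on a reacting atom. C5 is bonded directly to C1, while C4 is reached from C1 through C7. That leaves three plain questions. How high is the barrier to losing sulfur dioxide in each member? Does the swap touch C5-S3, the breaking bond closest to the group? Does anything reach C4-S3, on the other side of the ring?

Energies come next. What follows is electronic energy at ωB97M-V/def2-TZVP on geometries from B3LYP-D3(BJ)/def2-SVP in the gas phase wherever nothing else is named, with each barrier counted from the reactant at its lowest located minimum. For this loss of sulfur dioxide, from the methoxycarbonyl member to the acetoxymethyl member the barrier in electronic energy above the reactant at its lowest located minimum at ωB97M-V/def2-TZVP//B3LYP-D3(BJ)/def2-SVP in the gas phase goes up by 3.3 kcal/mol, from 33.2 kcal/mol to 36.5 kcal/mol.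

Now the transition states, beginning with the breaking bond beside the swapped group. For C5-S3, C5-S3 at the transition state of the methoxycarbonyl member, 2.27 Å, is longer than that bond at the transition state of the acetoxymethyl member, 2.23 Å. Each member also lets the two carbon-sulfur bonds be read against each other: C5-S3 at the transition state of the acetoxymethyl member, 2.23 Å, is shorter than C4-S3, 2.41 Å, and C5-S3 at the transition state of the methoxycarbonyl member, 2.27 Å, is shorter than C4-S3, 2.40 Å.

What of C4-S3, and how evenly do the two breaking bonds change? Bond orders are Wiberg bond orders in the IAO basis, at B3LYP-D3(BJ)/def2-SVP. On these points, the two members are about the same in the C4-S3 distance, the mean share of their change in bond order that the two breaking bonds have made and the synchronicity, all at the transition state. And where on the path does the saddle point stand? In the calculation, the transition state is central in both members.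

The end of the step remains, with the open chain and sulfur dioxide apart from each other. Here the reaction energy in electronic energy between the separate, relaxed molecules of the two sides at ωB97M-V/def2-TZVP//B3LYP-D3(BJ)/def2-SVP in the gas phase for the methoxycarbonyl member, 14.4 kcal/mol, is lower than that for the acetoxymethyl member, 17.3 kcal/mol.

Beside the barriers given above stands a second calculated pair, and the barrier in electronic energy above the reactant at its lowest located minimum at B3LYP-D3(BJ)/def2-SVP in the gas phase for the acetoxymethyl member, 22.6 kcal/mol, is higher than that for the methoxycarbonyl member, 19.7 kcal/mol.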